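Question: what barrier and what reaction energy does each level of theory give for the step `[CH2:3]=[N+:9]=[N-:6].C/[CH:2]=[N:4]/c1ccc([N+](=O)[O-])cc1>>C[C@H:2]1[CH2:3][N:9]=[N:6][N:4]1c1ccc([N+](=O)[O-])cc1`, with all structures taken from one optimisation?

The bonds change in a ring of five reacting atoms at the saddle point: C3, N9, N6, N4 and C2. Three of these atoms come from the diazo molecule, in the chain C3, N9, N6, and two come from the imine, C2 and N4. C3 carries two hydrogens and is drawn double-bonded to N9, which bears a formal positive charge, and N6 at the end of the chain bears a formal negative charge. C2 carries a methyl group and one hydrogen and is drawn double-bonded to N4, and N4 carries a benzene ring with a nitro group in the para position. Two bonds must form: C3-C2 closes one side of the ring and N6-N4 closes the other. C3-N9 drops to a single bond, and C2-N4 drops to a single bond. The product as drawn holds a five-membered ring, with C2 as a stereocentre and a double bond between N9 and N6.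

As drawn, from left to right, this step is a 1,3-dipolar cycloaddition of a diazo compound to an imine.

The saddle point and the minima on both sides were optimised at B3LYP-D3(BJ)/def2-SVP, and every other level is a single point on those structures. How high is the barrier at each level? What is the reaction energy there? How large is the shift between each single point and the level of the structures?

The level is B3LYP-D3(BJ)/def2-SVP in the gas phase and the energies are given in electronic energy, unless something else is named; a barrier is counted from the separated molecules.

The level of the structures comes first, with a barrier in electronic energy above the separated molecules at B3LYP-D3(BJ)/def2-SVP in the gas phase that comes to 12.2 kcal/mol. Beside it stands a reaction energy in electronic energy between the separate, relaxed molecules of the two sides at B3LYP-D3(BJ)/def2-SVP in the gas phase that comes to -27.5 kcal/mol. What part does the dispersion term play in that barrier? At B3LYP-D3(BJ)/def2-SVP, in electronic energy, the D3(BJ) dispersion term lowers the barrier, counted from the separated molecules, by 6.6 kcal/mol.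

The single points open with a barrier in electronic energy above the separated molecules at B3LYP/def2-SVP//B3LYP-D3(BJ)/def2-SVP in the gas phase that comes to 18.8 kcal/mol. For the two sides of the step, the calculation has a reaction energy in electronic energy between the separate, relaxed molecules of the two sides at B3LYP/def2-SVP//B3LYP-D3(BJ)/def2-SVP in the gas phase that comes to -20.9 kcal/mol.

Another basis set comes next, with a barrier in electronic energy above the separated molecules at B3LYP/6-31G(d)//B3LYP-D3(BJ)/def2-SVP in the gas phase that comes to 17.1 kcal/mol. Its companion is a reaction energy in electronic energy between the separate, relaxed molecules of the two sides at B3LYP/6-31G(d)//B3LYP-D3(BJ)/def2-SVP in the gas phase that comes to -22.7 kcal/mol. Set against B3LYP-D3(BJ)/def2-SVP, B3LYP/6-31G(d)//B3LYP-D3(BJ)/def2-SVP raises the barrier, counted from the separated molecules, by 4.9 kcal/mol, both in electronic energy in the gas phase.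

The last two single points use one further functional, each with its own basis set. The first of them yields a barrier in electronic energy above the separated molecules at M06-2X/6-311+G(d,p)//B3LYP-D3(BJ)/def2-SVP in the gas phase that comes to 14.5 kcal/mol. Its companion is a reaction energy in electronic energy between the separate, relaxed molecules of the two sides at M06-2X/6-311+G(d,p)//B3LYP-D3(BJ)/def2-SVP in the gas phase that comes to -28.3 kcal/mol. Set against B3LYP-D3(BJ)/def2-SVP, M06-2X/6-311+G(d,p)//B3LYP-D3(BJ)/def2-SVP raises the barrier, counted from the separated molecules, by 2.3 kcal/mol, both in electronic energy in the gas phase.

The second of them yields a barrier in electronic energy above the separated molecules at M06-2X/def2-TZVP//B3LYP-D3(BJ)/def2-SVP in the gas phase that comes to 16.7 kcal/mol. Its companion is a reaction energy in electronic energy between the separate, relaxed molecules of the two sides at M06-2X/def2-TZVP//B3LYP-D3(BJ)/def2-SVP in the gas phase that comes to -26.2 kcal/mol. Set against B3LYP-D3(BJ)/def2-SVP, M06-2X/def2-TZVP//B3LYP-D3(BJ)/def2-SVP raises the barrier, counted from the separated molecules, by 4.5 kcal/mol, both in electronic energy in the gas phase.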